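A: Start from the drawing, `C1COC([CH2:8][N+:5]#[C-:2])O1`. The isocyano group sits on the methylene carbon C8, bound through N5, and C2 is the terminal carbon with the formal negative charge. N5 carries the formal positive charge.

B: And the other neighbour of C8?

A: The ring carbon of a five-membered ring holding two oxygens, the carbon that stands between those oxygens. The ring is drawn the same on both sides of `C1COC([CH2:8][N+:5]#[C-:2])O1>>C1COC([CH2:8][C:2]#[N:5])O1`.

B: So only the two-atom unit turns round on C8.

A: Yes. C8-N5 breaks, C8-C2 forms, and the product `[N:5]#[C:2][CH2:8]C1OCCO1` is the nitrile, with no formal charges left on C2 and N5.

B: One bond made, one bond broken, both at the same carbon. How high is the saddle point for that? And how does the answer depend on the level at which the energy is taken?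

A: The convention comes before any number: barriers are counted from the reactant at its lowest located minimum; unless something else is named they are given in electronic energy, in the gas phase, at B3LYP-D3(BJ)/def2-SVP. The saddle point and both minima were optimised there, and every further level is a single point on those structures.

B: Then the barriers, taking the levels by name.

A: For the migration of C8 from N5 to C2, with the saddle point and the minima on both sides kept as optimised at B3LYP-D3(BJ)/def2-SVP, the barrier in electronic energy above the reactant at its lowest located minimum in the gas phase comes to 44.7 kcal/mol at B3LYP-D3(BJ)/def2-SVP, 44.8 kcal/mol at B3LYP/def2-SVP, 41.6 kcal/mol at B3LYP-D3(BJ)/6-31G(d) and 40.4 kcal/mol at M06-2X/6-311+G(d,p).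

B: Now the two sides of the reaction. What does the geometry's own level say about nitrile against isocyanide?

A: It yields a reaction energy in electronic energy between the separate, relaxed molecules of the two sides at B3LYP-D3(BJ)/def2-SVP in the gas phase that comes to -20.9 kcal/mol.

B: And with the dispersion term left out?

A: There the calculation has a reaction energy in electronic energy between the separate, relaxed molecules of the two sides at B3LYP/def2-SVP//B3LYP-D3(BJ)/def2-SVP in the gas phase that comes to -21.2 kcal/mol.

B: The other basis set, then the other functional with its own basis set?

A: In that order, one finds a reaction energy in electronic energy between the separate, relaxed molecules of the two sides at B3LYP-D3(BJ)/6-31G(d)//B3LYP-D3(BJ)/def2-SVP in the gas phase that comes to -22.6 kcal/mol. The remaining single points come out with a reaction energy in electronic energy between the separate, relaxed molecules of the two sides at M06-2X/6-311+G(d,p)//B3LYP-D3(BJ)/def2-SVP in the gas phase that comes to -21.0 kcal/mol.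

B: Back to the barrier. What does the dispersion term do to it?

A: For this saddle point, at B3LYP-D3(BJ)/def2-SVP, in electronic energy, the D3(BJ) dispersion term moves the barrier, counted from the reactant at its lowest located minimum, by 0.1 kcal/mol, which counts as about the same.

B: And the change of basis set with the same functional?

A: On the same structures, going from B3LYP-D3(BJ)/def2-SVP to B3LYP-D3(BJ)/6-31G(d)//B3LYP-D3(BJ)/def2-SVP, in electronic energy in the gas phase, lowers the barrier, counted from the reactant at its lowest located minimum, by 3.2 kcal/mol.

B: Which leaves one level to set against the geometry's own.

A: For that one, going from B3LYP-D3(BJ)/def2-SVP to M06-2X/6-311+G(d,p)//B3LYP-D3(BJ)/def2-SVP, in electronic energy in the gas phase, lowers the barrier, counted from the reactant at its lowest located minimum, by 4.3 kcal/mol.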